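In `COC(OC)C(C)(C)[c:5]1[n:8][s:1][c:3](=O)[o:9]1`, the five-membered ring runs S1, C3, O9, C5, N8 and back to S1. C3 carries the exocyclic carbonyl oxygen and stands between S1 and O9. C5 stands between O9 and N8 and carries the side chain, a quaternary carbon with two methyl groups and a carbon bearing two methoxy groups. The step as drawn is `COC(OC)C(C)(C)[c:5]1[n:8][s:1][c:3](=O)[o:9]1>>COC(OC)C(C)(C)[C:5]#[N+:8][S-:1].O=[C:3]=[O:9]`. C5-O9 and S1-C3 break. C5-N8 rises to a triple bond, and C3-O9 gains double-bond character. The two fragments are `COC(OC)C(C)(C)[C:5]#[N+:8][S-:1]`, which keeps C5, N8 and S1, and `O=[C:3]=[O:9]`, which keeps C3 and O9.

As drawn, from left to right, this step is a loss of carbon dioxide from a 1,3,4-oxathiazol-2-one to a nitrile sulfide.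

The forecaster reasoned that the step would make nothing new. It expected a single transition state and one stage, with no intermediate. The forecaster thought that S1-C3 would be long and weak, and that lengthening it would cost little because the sulfur could carry the developing negative charge. The forecaster expected C5-O9 to be the shorter and stronger bond, and it concluded that S1-C3 would change first. The forecaster assumed that the products would be high in energy, and it judged that the transition state would be central. The forecaster inferred the height of the barrier from the sustained heating that it assumed such a step would need.

For the calculation, the level is B3LYP-D3(BJ)/def2-SVP in the gas phase and the energies are given in electronic energy, unless something else is named; a barrier is counted from the minimum at the reactant end of the path. By bond order is meant the Wiberg bond order in the IAO basis.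

Where does the transition state lie? The transition state lies at 45% of the stretch of the path in which the bonds change. For C5-O9 and S1-C3, 45% into the stretch of the path in which the bonds change, the electronic energy at B3LYP-D3(BJ)/def2-SVP in the gas phase stands at 30.0 kcal/mol above the minimum at the reactant end of the path; C5-O9 is 2.08 Å long (bond order 0.25), S1-C3 is 2.14 Å long (0.57). The calculation gives a 36.2 kcal/mol barrier in electronic energy above the minimum at the reactant end of the path at ωB97M-V/def2-TZVP//B3LYP-D3(BJ)/def2-SVP in the gas phase, and the path itself shows a 30.0 kcal/mol barrier in electronic energy above the minimum at the reactant end of the path at B3LYP-D3(BJ)/def2-SVP in the gas phase. The blind forecast of 34.0 kcal/mol for the barrier in electronic energy above the minimum at the reactant end of the path at B3LYP-D3(BJ)/def2-SVP in the gas phase was 4.0 kcal/mol too high. Now the position of the transition state: the blind forecast that the transition state would be central does not hold: judged by how far the bond changes have come at the transition state, 61% on average (under 40% early, over 60% late), the transition state is late; the per cent of the stretch says where it lies on the way, which is another measure.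

Which of C5-O9 and S1-C3 changes first along the path? The blind forecast that S1-C3 would change before C5-O9 along the path does not hold: along the path C5-O9 changes before S1-C3. C5-O9 is half changed at 29% of the stretch of the path in which the bonds change, and S1-C3 is half changed at 49% of that stretch. At the transition state, C5-O9 is further along than S1-C3. As for the shape of the path, the blind forecast that the path would run in one stage holds: the path runs in one stage.

Then, for C5-O9 and S1-C3, 98% into the stretch of the path in which the bonds change, the electronic energy at B3LYP-D3(BJ)/def2-SVP in the gas phase stands at 16.1 kcal/mol above the minimum at the reactant end of the path; C5-O9 is 2.55 Å long (bond order 0.02), S1-C3 is 2.70 Å long (0.12). At 98% of that stretch the path is not yet at its end: the energy there lies 8.1 kcal/mol above the minimum at the product end of the path. The step has an 8.0 kcal/mol reaction energy in electronic energy between the minima at the two ends of the path at B3LYP-D3(BJ)/def2-SVP in the gas phase.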